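`C[C:9](C)=[S+:7][O-:3].FC(F)(F)[C:6]1=[CH:1]CCC1`

The bonds C9-C1 and O3-C6 have to be made in `C[C:9](C)=[S+:7][O-:3].FC(F)(F)[C:6]1=[CH:1]CCC1>>C[C:9]1(C)[S:7][O:3][C@:6]2(C(F)(F)F)CCC[C@H:1]12`.

As drawn, from left to right, this step is a 1,3-dipolar cycloaddition of a sulfine (a thiocarbonyl oxide) to an alkene. The ring that holds the reacting double bond sits under the dipole's middle atom, and the group on that ring's reacting carbon points away from that atom.

What does the dipole carry? In `C[C:9](C)=[S+:7][O-:3]`, C9 bears two methyl groups and a double bond to S7. S7 holds the formal positive charge, and O3, bonded to S7 alone, holds the formal negative charge.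

What does the alkene carry? `FC(F)(F)[C:6]1=[CH:1]CCC1` is a ring of five carbon atoms with one double bond. That double bond joins C6 and C1. C6 bears the trifluoromethyl group and C1 a single hydrogen, and the other three ring atoms are methylene groups.

What stands on the product side? `C[C:9]1(C)[S:7][O:3][C@:6]2(C(F)(F)F)CCC[C@H:1]12` has no formal charges. A new ring runs through C9, S7, O3, C6 and C1, and it shares the C1-C6 bond with the carbocycle.

What becomes of the two double bonds? C9-S7 drops to a single bond. C1-C6 drops to a single bond. No bond breaks as drawn. In the product, C9 bears its two methyl groups beside S7 and C1, and C6 bears the trifluoromethyl group beside O3 and C1.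

The comparison is of electronic energies in the gas phase; reaction energies are differences between the separate, relaxed molecules of the two sides; both levels are run on one set of geometries, from B3LYP-D3(BJ)/def2-SVP. This step's reaction energy is -29.8 kcal/mol at B3LYP/def2-SVP and -41.5 kcal/mol at B3LYP-D3(BJ)/def2-SVP; that is a shift of -11.7 kcal/mol. For this class (512 counted steps), the median shift is -9.6 kcal/mol, with eight of ten between -11.6 kcal/mol and -7.4 kcal/mol; this step is not among those counted; it lies under that span. With a further step of this class in hand, the class's rule gives its reaction energy at B3LYP-D3(BJ)/def2-SVP as the one at B3LYP/def2-SVP less 9.6 kcal/mol, usually to within 2.2 kcal/mol (how far the span above reaches from its median); such a margin covers the move from one level to the other and says nothing of the error left at the second. For this step the rule yields -29.8 kcal/mol less 9.6 kcal/mol, that is -39.4 kcal/mol; the calculation at B3LYP-D3(BJ)/def2-SVP has -41.5 kcal/mol; the difference, 2.1 kcal/mol, is inside the margin; a step beyond the span's end nearer the median can still lie inside the margin, which is the span's longer side.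

How often such an estimate holds was counted on some computed cases of the class; for further cases it may hold less often.

A basis as small as def2-SVP describes oxidised sulfur poorly. With the geometries unchanged, a better level, ωB97M-V/def2-TZVP, gives this step a reaction energy of -33.9 kcal/mol.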